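Which bonds have to break and which have to form when this molecule reacts: `O=[C:4]1[CH:7]=[C:5](Cl)[C@H:9]1c1ccco1>>O=[C:4]=[CH:7]/[C:5](Cl)=[CH:9]\c1ccco1`?

The step drawn here, read from left to right, is an electrocyclic ring opening of a cyclobutenone to a vinylketene.

Start with C4-C9: this ring bond breaks, and it is the one connection between atoms that is lost. No connection appears between atoms that were apart in the reactant. The other changes are changes of bond order. C4-C7 rises to a double bond. C5-C9 rises to a double bond. C7-C5 drops to a single bond.

On the left stands a cyclobutenone, a ketone in a four-membered ring that also holds one carbon-carbon double bond. Within it, C4 is the carbonyl carbon, and C7 carries one hydrogen. C5 carries a chlorine atom. C9 carries one hydrogen and a furan ring, attached through the furan carbon next to the furan oxygen, and C9 is drawn as a stereocentre. On the right stands an open chain, a vinylketene, running from the oxygen through C4, C7 and C5 to C9, with the furan ring at the C9 end. The stereocentre at C9 is gone, and the double bond at C9 is drawn with a defined geometry.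

One set of geometries, optimised at B3LYP-D3(BJ)/def2-SVP, serves both levels; a reaction energy is the difference between the minima at the two ends of the path; the energies are electronic, in the gas phase.

For this step the calculation gives a reaction energy of -7.9 kcal/mol at B3LYP-D3(BJ)/def2-SVP and of -2.7 kcal/mol at ωB97M-V/def2-TZVP: the reaction energy shifts by +5.2 kcal/mol.

Within the class, over 127 counted steps, the shift has its median at +3.3 kcal/mol; +1.9 kcal/mol to +5.0 kcal/mol holds eight of ten; this step, one of those counted, lies over that span.

On a further step of the class, the class's rule gives its reaction energy at ωB97M-V/def2-TZVP as the one at B3LYP-D3(BJ)/def2-SVP plus 3.3 kcal/mol; the margin is 1.7 kcal/mol, as far as that span reaches from the median; it is the shift's spread that the margin measures: how near either level comes to the true value is another matter.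

This step by the rule: -7.9 kcal/mol plus 3.3 kcal/mol comes to -4.6 kcal/mol; the calculation at ωB97M-V/def2-TZVP has -2.7 kcal/mol; 1.9 kcal/mol apart, outside the margin.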